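`C[C:4](C(O)O[CH:6]=[O:1])([OH:7])[CH3:2]`

A: Start with the bonds. C6-C2 forms and O1-H7 forms. C2-C4 breaks and O7-H7 breaks. That is the whole step from `C[C:4](C(O)O[CH:6]=[O:1])([OH:7])[CH3:2]` to `C[C:4](C(O)O[CH:6]([OH:1])[CH3:2])=[O:7]`.

B: Read it to me from the structure. Where do these atoms sit?

A: C4 is the carbinol carbon. It bears the hydroxyl oxygen O7 with its hydrogen H7, and the methyl carbon C2. C6 is the formyl carbon of the formate ester, and O1 is its carbonyl oxygen.

B: So the methyl group leaves C4 for C6, and the hydrogen leaves O7 for O1?

A: Yes. C4-O7 rises to a double bond, which gives a ketone. C6-O1 drops to a single bond, which gives a new hydroxyl group on C6.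

B: And the shape at the saddle point?

A: There the reacting atoms form a ring of six atoms. The geometry of the saddle point, and of the minima on both sides, was optimised at B3LYP-D3(BJ)/def2-SVP. Every other level is a single point on those structures.

B: Then two things are open. How high is the barrier for moving a methyl group this way? And how does the number differ among the levels?

A: The convention comes before any energy: barriers are counted from the minimum at the reactant end of the path; unless something else is named they are given in electronic energy, in the gas phase, at B3LYP-D3(BJ)/def2-SVP.

B: Take the shifts, one level at a time. What does the dispersion term do?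

A: In the calculation, at B3LYP-D3(BJ)/def2-SVP, in electronic energy, the D3(BJ) dispersion term lowers the barrier, counted from the minimum at the reactant end of the path, by 1.3 kcal/mol.

B: Now to the triple-zeta single points. The Minnesota one?

A: Here going from B3LYP-D3(BJ)/def2-SVP to M06-2X/def2-TZVP//B3LYP-D3(BJ)/def2-SVP, in electronic energy in the gas phase, raises the barrier, counted from the minimum at the reactant end of the path, by 4.4 kcal/mol.

B: And the range-separated one?

A: For that one, going from B3LYP-D3(BJ)/def2-SVP to ωB97M-V/def2-TZVP//B3LYP-D3(BJ)/def2-SVP, in electronic energy in the gas phase, raises the barrier, counted from the minimum at the reactant end of the path, by 4.7 kcal/mol.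

B: Now the barriers themselves, in the same order.

A: For this methyl and hydrogen transfer, with the saddle point and the minima on both sides kept as optimised at B3LYP-D3(BJ)/def2-SVP, the barrier in electronic energy above the minimum at the reactant end of the path in the gas phase comes to 71.2 kcal/mol at B3LYP-D3(BJ)/def2-SVP, 72.5 kcal/mol at B3LYP/def2-SVP, 75.6 kcal/mol at M06-2X/def2-TZVP and 76.0 kcal/mol at ωB97M-V/def2-TZVP.

B: What about the energy between the two minima, starting at the geometry's own level?

A: The computed step has an 11.9 kcal/mol reaction energy in electronic energy between the minima at the two ends of the path at B3LYP-D3(BJ)/def2-SVP in the gas phase.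

B: With the dispersion term left out?

A: That gives an 11.4 kcal/mol reaction energy in electronic energy between the minima at the two ends of the path at B3LYP/def2-SVP//B3LYP-D3(BJ)/def2-SVP in the gas phase.

B: And the two remaining single points?

A: One yields a 12.4 kcal/mol reaction energy in electronic energy between the minima at the two ends of the path at M06-2X/def2-TZVP//B3LYP-D3(BJ)/def2-SVP in the gas phase, and the other yields a 12.7 kcal/mol reaction energy in electronic energy between the minima at the two ends of the path at ωB97M-V/def2-TZVP//B3LYP-D3(BJ)/def2-SVP in the gas phase.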